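The question is which bonds change in the step `FC(F)[CH2:5][OH:4].C/[N:1]=[CH:8]/CCC#N>>FC(F)[CH:5]=[O:4].C[NH:1][CH2:8]CCC#N`, how high its barrier stands and what its transition state looks like.

The forecaster could see the structures, the bonds that change, the level, the medium and what was asked; it could see no number of the calculation. As drawn, from left to right, this step is an uncatalysed transfer of two hydrogens from an alcohol to an imine. Partner A is `[OH:4][CH2:5]C(F)F`, which bears C5, O4, H5 and H4, and partner B is `C/[N:1]=[CH:8]/CCC#N`, which bears N1 and C8. Neither partner carries a formal charge as drawn. In partner A, C5 carries O4 and H5, H4 sits on O4, and a difluoromethyl group stands on C5. In partner B, N1 carries a methyl group and is double-bonded to C8, and C8 carries a chain of two methylene groups that ends in a cyano group. That cyano group lies outside the bonds that change. Two bonds form, H5-C8 and H4-N1, and two break, H5-C5 and O4-H4. C5-O4 rises to a double bond and C8-N1 drops to a single bond. The products as drawn are `O=CC(F)F` and `CNCCCC#N`.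

The forecaster reasoned that no catalyst or charged intermediate would share the work. It judged that the step would be costly because one saddle point would have to carry the entire redox change. It reasoned that the difluoromethyl group would make the hydroxyl proton more acidic and ease the passage of H4 to N1, and that the same group would make C5 a poorer hydride donor. The forecaster thought that this group would also destabilize the product carbonyl compound. It assumed that the imine would be an ordinary acceptor with mild substituents. The forecaster concluded that the step would run uphill, so the transition state should be late. It expected H4 to sit closer to N1 than to O4, since the acidic hydroxyl and the basic nitrogen should form the easier pair. It guessed a figure for the barrier and a figure for each of those two distances.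

Now the calculation. Here the level is B3LYP-D3(BJ)/def2-SVP in the gas phase, energies are told in free energy (harmonic, 1 atm) and a barrier is measured from the complex of the two partners, save where something else is named. Reshaping each partner for the transition state has its price, and the electronic distortion energy of partner B at B3LYP-D3(BJ)/def2-SVP in the gas phase, 11.7 kcal/mol, is smaller than that of partner A, 74.1 kcal/mol. The calculation gives a barrier of 32.6 kcal/mol in free energy (harmonic, 1 atm) above the complex of the two partners at B3LYP-D3(BJ)/def2-SVP in the gas phase. The blind forecast of 36.0 kcal/mol for the barrier in free energy (harmonic, 1 atm) above the complex of the two partners at B3LYP-D3(BJ)/def2-SVP in the gas phase came out 3.4 kcal/mol too high. The step closes with a reaction energy that comes to 8.6 kcal/mol in free energy (harmonic, 1 atm) between the minima at the two ends of the path at B3LYP-D3(BJ)/def2-SVP in the gas phase.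

Next, the frontier orbitals of the two partners. Partner A has the HOMO of partner A at -7.9 eV and the LUMO of partner A at 1.4 eV. Partner B has the HOMO of partner B at -7.1 eV and the LUMO of partner B at -0.5 eV. Set across the pair, the gap from the HOMO of partner B to the LUMO of partner A, 8.5 eV, is larger than the gap from the HOMO of partner A to the LUMO of partner B, 7.4 eV. The bond orders are of Wiberg's kind, in the IAO basis and the charges are IAO charges. As for the charge that crosses between the two, partner B has given up 0.08 e of charge at the transition state, and partner A has taken up 0.08 e of charge at the transition state.

The structure at the top of the climb comes next. The transition state has a single imaginary frequency of 839i cm-1. Along the path the bonds change in one stage. The motion over the saddle is shared out among the bonds: of the stretching of the four forming and breaking bonds in the imaginary mode, O4-H4 makes up 38%, and of the stretching of the four forming and breaking bonds in the imaginary mode, H5-C8 makes up 32%.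

On the nitrogen side, the path runs to an H4-N1 distance of 1.02 Å at the product end of the path, and the optimised structure of the transition state has an H4-N1 distance of 1.11 Å at the transition state. The forecast of 1.22 Å for H4-N1 came out 0.11 Å too long. On the oxygen side, the path starts from an O4-H4 distance of 0.99 Å at the reactant end of the path, and the transition state has an O4-H4 distance of 1.45 Å at the transition state. The forecast of 1.25 Å for O4-H4 came out 0.20 Å too short. For H5, on its way from C5 to C8, the transition state has an H5-C5 distance of 1.27 Å and an H5-C8 distance of 1.55 Å.

That leaves the look of the transition state, which is a matter of bond orders. Among the bonds that break, the bond order of O4-H4 at the transition state, 0.23, is smaller than that of H5-C5, 0.60. Among the bonds that form, the bond order of H5-C8 at the transition state, 0.31, is smaller than that of H4-N1, 0.66. In the same structure, the carbon-oxygen and carbon-nitrogen bonds show a bond order of 1.32 for C5-O4 at the transition state and a bond order of 1.42 for C8-N1. For the bonds of H4, O4-H4 stands at 70% of its change in bond order, and H4-N1 stands at 68% of its change in bond order. For the bonds of H5, H5-C5 stands at 36% of its change in bond order, and H5-C8 stands at 34% of its change in bond order. As for the sequence of events, along the path O4-H4 changes before H5-C5, and along the path H5-C8 lags behind H4-N1. On average the four forming and breaking bonds stand at 52% of their change in bond order at the transition state. The blind forecast that the transition state would be late does not hold: this is a central transition state.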